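Notes to self, bonds to make and break in `FC[C:9](CF)=[O+:4][O-:2].COC(=O)CC[OH:5]>>COC(=O)CC[O:5][C:9](CF)(CF)[O:4][OH:2]`: C9-O5 forms, O2-H5 forms, O5-H5 breaks. As drawn, from left to right, this step is an addition of the O-H bond of a single water or alcohol molecule across a carbonyl oxide, computed in the gas phase. Partner A is `[O-:2][O+:4]=[C:9](CF)CF`, which bears O2, O4 and C9, and partner B is `COC(=O)CC[OH:5]`, which bears H5 and O5.

Reading the drawing atom by atom. C9 carries two fluoromethyl groups and is drawn double-bonded to O4. O4 bears a formal plus charge and is joined to O2, which bears a formal minus charge. O5 is the hydroxyl oxygen of partner B, on a two-carbon chain that leads to the methyl ester group. H5 has to travel from O5 to O2, and O5 has to end up on C9. C9-O4 drops to a single bond. C9 goes from three neighbours to four. No bond of the ester group or of the fluoromethyl groups changes as drawn.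

Open questions, to keep in front of me. How far has each bond come at the saddle point? Where does that point lie between reactant and product? Does the hydrogen leave O5 and arrive at O2 as one motion? Which partner gives electrons? What does it cost to bend each partner into shape?

Now the saddle point. The bond orders are of Wiberg's kind, in the IAO basis and the charges are IAO charges, at B3LYP-D3(BJ)/def2-SVP. The optimised structure has C9-O5 at 2.01 Å and O2-H5 at 1.42 Å and O5-H5 at 1.09 Å at the transition state. Its bonds carry a bond order of 0.32 for C9-O5, a bond order of 0.30 for O2-H5 and a bond order of 0.58 for O5-H5. The old double bond of partner A comes with a bond order of 1.37 for C9-O4.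

How far along is each one? C9-O5 has made 33% of its change in bond order, while O2-H5 has made 29% of its change in bond order and O5-H5 has made 27% of its change in bond order. The three forming and breaking bonds have made 30% of their change in bond order on average, and the transition state is early. The structure also carries a synchronicity of 0.94 at the transition state.

And the hydrogen? Along the path O2-H5 and O5-H5 change together, and O2-H5 and O5-H5 are about equally far along at the transition state. The path runs in one stage.

Which partner gives electrons? Partner B has given up 0.06 e of charge at the transition state, and partner A has taken up 0.06 e of charge at the transition state. O5 itself has a charge of -0.57 e on O5 at the reactant end of the path and a charge of -0.49 e on O5 at the transition state.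

Energies next. Unless the sentence names something else, read every energy as electronic energy at PBE0-D3(BJ)/def2-SVP on geometries from B3LYP-D3(BJ)/def2-SVP in the gas phase and every barrier as measured from the separated molecules. For the frontier orbitals, the gap from the HOMO of partner B to the LUMO of partner A at B3LYP-D3(BJ)/def2-SVP, 4.5 eV, is smaller than the gap from the HOMO of partner A to the LUMO of partner B at B3LYP-D3(BJ)/def2-SVP, 7.4 eV.

What does the bending cost? The electronic distortion energy of partner B at B3LYP-D3(BJ)/def2-SVP in the gas phase, 13.8 kcal/mol, is smaller than that of partner A, 18.8 kcal/mol. Against that cost stands an electronic interaction energy of -39.7 kcal/mol between the two distorted partners at the transition state at B3LYP-D3(BJ)/def2-SVP in the gas phase.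

How high is the barrier, then? The step has a barrier of -6.3 kcal/mol above the separated molecules, in electronic energy at PBE0-D3(BJ)/def2-SVP//B3LYP-D3(BJ)/def2-SVP in the gas phase. The second figure to note is a barrier of 5.5 kcal/mol above the complex of the two partners, in electronic energy at PBE0-D3(BJ)/def2-SVP//B3LYP-D3(BJ)/def2-SVP in the gas phase. The depth of the complex is no sharp number here: in a double-zeta basis close partners borrow each other's basis functions, and that lowers both the complex and the transition state by a few kcal/mol against the separated molecules. The separated molecules first bind to a complex that lies 11.8 kcal/mol below them; the saddle point lies above that complex and below the separated molecules: hence the minus sign.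

Where does the step end? The two sides differ by a reaction energy of -50.7 kcal/mol between the separate, relaxed molecules of the two sides, in electronic energy at PBE0-D3(BJ)/def2-SVP//B3LYP-D3(BJ)/def2-SVP in the gas phase.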